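`C/[N+:7]([CH2-:2])=[CH:9]/[C:5](C)=[O:10].Cl[C:6]#[CH:8]>>C[N:7]1[CH2:2][CH:8]=[C:6](Cl)[C@@H:9]1[C:5](C)=[O:10]`

`CC(C)/[CH:9]=[N+:7](/C)[CH2-:2].Cl[C:6]#[CH:8]>>CC(C)[C@@H:9]1[N:7](C)[CH2:2][CH:8]=[C:6]1Cl`

The pair shown is made of two reactions of a single class: from left to right as drawn, a 1,3-dipolar cycloaddition of an azomethine ylide to an alkyne each time.

The acetyl member carries an acetyl group on C9 where the isopropyl member carries an isopropyl group, and that is the single change between the two drawings. On the left-hand side of each reaction stand two molecules, an azomethine ylide and an alkyne. In the ylide, N7 bears a methyl group and a positive charge, has a double bond to C9, and is joined to C2, a methylene end with the negative charge. The alkyne has a triple bond, C6-C8, with chlorine on C6 and hydrogen on C8. On the right-hand side of each reaction stands one neutral molecule, a five-membered ring of N7, C2, C8, C6 and C9. It has two bonds that the left-hand side lacks: C9-C6 and C2-C8. As drawn, no bond is gone entirely: C6-C8 is a double bond on the right-hand side, and C9-N7 drops to a single bond. The changed group sits directly on C9, an atom whose bonds change, on both sides; on the right-hand side, C9 is the ring carbon between N7 and C6. The acetyl group is attached through its carbonyl carbon C5, the isopropyl group through its central carbon.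

Neither the kind of energy nor the level changes: each number is an electronic reaction energy at B3LYP-D3(BJ)/def2-SVP; right-hand side less left-hand side, taken between the separate, relaxed molecules of the two sides: that is either member's reaction energy; two reaction energies within 1.0 kcal/mol of each other are too close to call; otherwise the more negative one is named as the lower; in the solvent model no structure is relaxed again: reactants and products stand as optimised in the gas phase.

Taken in the gas phase, the reaction energy is -74.0 kcal/mol in the acetyl member's case and -94.1 kcal/mol in the isopropyl member's, so that the isopropyl member lies 20.1 kcal/mol lower.

The reaction energies in a conductor-like polarizable continuum model of toluene are -71.3 kcal/mol (the acetyl member) and -92.6 kcal/mol (the isopropyl member): a difference of 21.3 kcal/mol, and the isopropyl member lies lower.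

The difference, the isopropyl member's reaction energy less the acetyl member's, is itself a reaction energy: that of a formal exchange, the isopropyl member's reaction run forwards and the acetyl member's run backwards.

Between the gas phase and the conductor-like model of toluene the shifts in reaction energy are +2.7 kcal/mol for the acetyl member, +1.5 kcal/mol for the isopropyl member; with its sign, the difference is -20.1 kcal/mol before and -21.3 kcal/mol after the change, 1.2 kcal/mol apart.

In this class, where 545 pairs of 374 reactions are counted, a reaction energy shifts by 2.3 kcal/mol in the median, a difference by 0.4 kcal/mol (sizes only); eight in ten differences change by 0.8 kcal/mol at most; a lower member is named in the gas phase in 468 pairs; in the conductor-like model of toluene that member stays lower in 462, gives way in none, and the call is too close in 6; this pair was itself counted.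

Given a further pair from this class, carry the difference in the gas phase over unchanged; eight times out of ten the difference in the conductor-like model of toluene lies within 0.8 kcal/mol of that; in 462 of the 468 ranked pairs the lower member stays the same; one reaction energy alone shifts by 2.3 kcal/mol in the median, at least double the 0.4 kcal/mol of a difference; what is measured is the change of medium, not the error of the continuum model.

In this pair the difference changes by 1.2 kcal/mol, outside the rule's 0.8 kcal/mol; and the isopropyl member keeps the lower reaction energy from the gas phase to the conductor-like model of toluene.

How often such an estimate holds was counted on some computed cases of the class; for further cases it may hold less often.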